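Reactant end of the path, where every bond is still as drawn on the left: a chlorinated nitrile oxide and an alkene with an ester side chain, no bond between them yet. The whole step: `Cl[C:1]#[N+:9][O-:3].CC(=O)OC[CH:6]=[C:7](C)C>>CC(=O)OC[C@@H:6]1[O:3][N:9]=[C:1](Cl)[C:7]1(C)C`. The step drawn here, read from left to right, is a 1,3-dipolar cycloaddition of a nitrile oxide to an alkene.

Nitrile oxide: `Cl[C:1]#[N+:9][O-:3]`. It is a chain of four heavy atoms: chlorine on C1, C1 triple-bonded to N9, N9 single-bonded to O3. N9 carries the formal plus charge and O3 the formal minus charge. C1 has no hydrogen, and chlorine is its one substituent.

The alkene is `CC(=O)OC[CH:6]=[C:7](C)C`, prenyl acetate. Its double bond runs between C6 and C7, and the two ends are unlike. C7 carries two methyl groups and no hydrogen. C6 carries one hydrogen and a methylene group, and that methylene holds the oxygen of the acetate ester. The ester group therefore stands on no reacting atom: it sits one carbon away from C6, with its carbonyl beyond that oxygen.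

Now the bonds. C1 and O3 are the two ends of the C1, N9, O3 unit, and C7 and C6 are the two ends of the double bond. C1-C7 forms, joining the chlorine-bearing carbon to the carbon with the two methyl groups. O3-C6 forms, joining the oxygen to the carbon with the ester side chain. C1-N9 drops to a double bond, and C7-C6 drops to a single bond. O3-N9 is drawn as a single bond on both sides. None of the drawn bonds goes away entirely. C1, N9, O3, C6 and C7 are the reacting atoms, and at the saddle point they form a ring of five atoms.

The product is `CC(=O)OC[C@@H:6]1[O:3][N:9]=[C:1](Cl)[C:7]1(C)C`. Read round its ring from C6: O3, N9, C1, C7 and back to C6, five ring atoms in all. Chlorine stays on C1, which is now double-bonded to N9. C7 has four carbon neighbours: its two methyl groups, C1 and C6. C6 keeps its hydrogen and its side chain, and it is drawn as a stereocentre with one configuration. The formal charges on N9 and O3 are gone in the product.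

A bond's progress is the share made of its change in Wiberg bond order from end to end of the path; the energies, electronic, in the gas phase, at B3LYP-D3(BJ)/def2-SVP, count from the complex of the two partners. 11.2 kcal/mol up to the saddle point, -46.7 kcal/mol from end to end of the path. The saddle point has C1-C7 at 2.31 Å (bond order 0.23) and O3-C6 at 2.41 Å (bond order 0.18). The 1,461 steps of its class, computed alike, have a median of 26% for how far the two forming bonds have come at the saddle point, and eight of ten lie between 21% and 31%; here it is 22% on the mean: this step lies at the lower edge of that span, within a point of its end. These steps split at their median reaction energy, -34.6 kcal/mol: the more downhill half has its saddle points at a median of 24%, the other half at 29%: in this class the bonds have come less far at the saddle points of the more downhill steps; this step is of the more downhill half. Its class beside two others computed alike, in the order of their median reaction energies; each gives that median and the median of how far the bonds have come at the saddle points: this step's class, 1,461 steps: -34.6 kcal/mol, 26%; a propargyl Claisen-type [3,3]-sigmatropic rearrangement to an allene, 120 steps: -24.9 kcal/mol, 38%; a [2+2] cycloreversion of a cyclobutanone to a ketene and an alkene, 32 steps: +22.7 kcal/mol, 52%. Within 5 points of the median of this step's class: there lie eight of ten or more of its steps, and so much a next step of the class has to allow for; less far the more downhill that next step is. For steps of this kind the more reliable ωB97M-V/def2-TZVP puts the reaction energy about 10 kcal/mol lower than B3LYP-D3(BJ)/def2-SVP does, which would make it about -57 kcal/mol for this step. At ωB97M-V/def2-TZVP the median reaction energy for this step's class would be about -45 kcal/mol in place of -34.6 kcal/mol.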